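In the step `Fc1ccc([C:7]#[CH:3])cc1.C[S:8][OH:1]>>C[S@:8]([C:7](c1ccc(F)cc1)=[CH2:3])=[O:1]`, C3-H1 and C7-S8 form and O1-H1 breaks. The step drawn here, read from left to right, is a syn addition of a sulfenic acid to an alkyne over five centres, giving the vinyl sulfoxide. Partner A is `[CH:3]#[C:7]c1ccc(F)cc1`, which bears C3 and C7, and partner B is `C[S:8][OH:1]`, which bears O1, H1 and S8.

C7 carries a benzene ring with fluorine para to the alkyne, and C3 is the end of the triple bond, with one hydrogen of its own. S8 carries a methyl group and is bonded to O1, which holds H1. In the product S8 still has its methyl group and its bond to O1, and C3 has two hydrogens, a methylene end. C3-C7 is drawn triple on the left and double on the right, and O1-S8 single on the left and double on the right. So H1 has to pass from O1 to C3, and S8 has to bond to C7. Do these changes belong to a single stage of the path, and how do the two bonds to H1 relate to each other?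

The path has a single stage, and along the path O1-H1 and C3-H1 change together.

What does the saddle point look like? The optimised structure has lengths of 1.45 Å for C3-H1 and 2.40 Å for C7-S8 and 1.16 Å for O1-H1 at the transition state. For reference, the ends of the path hold O1-H1 measuring 0.97 Å at the reactant end of the path, C3-H1 measuring 1.09 Å at the product end of the path and C7-S8 measuring 1.84 Å.

By bond order is meant the Wiberg bond order in the IAO basis, by charge the IAO charge, at B3LYP-D3(BJ)/def2-SVP. How far has each bond come on that measure? At the saddle point the calculation finds C3-H1 with a bond order of 0.37 at the transition state, C7-S8 with a bond order of 0.35 and O1-H1 with a bond order of 0.52, and the carbon skeleton of the alkyne stands at C3-C7 with a bond order of 2.32. Of the two bonds to H1, at the transition state, O1-H1 and C3-H1 are about equally far along. For the two new bonds, the bond order of C3-H1 at the transition state, 0.37, and that of C7-S8, 0.35, are about the same.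

Where does this point lie between reactant and product? On average the three forming and breaking bonds stand at 40% of their change in bond order at the transition state, and this is an early transition state.

Which partner gives electrons as the two molecules meet? Partner B has given up 0.16 e of charge at the transition state, and partner A has taken up 0.16 e of charge at the transition state. In the frontier orbitals, the gap from the HOMO of partner A to the LUMO of partner B at B3LYP-D3(BJ)/def2-SVP, 6.5 eV, is larger than the gap from the HOMO of partner B to the LUMO of partner A at B3LYP-D3(BJ)/def2-SVP, 5.0 eV.

How high is the climb to this saddle point, and where does the step end? The setting, unless another is named: electronic energy, ωB97M-V/def2-TZVP//B3LYP-D3(BJ)/def2-SVP, the gas phase, with a barrier measured from the separated molecules. The path passes over a barrier that comes to 12.6 kcal/mol in electronic energy above the separated molecules at ωB97M-V/def2-TZVP//B3LYP-D3(BJ)/def2-SVP in the gas phase. The step closes at `C=C(c1ccc(F)cc1)[S@@](C)=O`, with a reaction energy that comes to -31.1 kcal/mol in electronic energy between the separate, relaxed molecules of the two sides at ωB97M-V/def2-TZVP//B3LYP-D3(BJ)/def2-SVP in the gas phase.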